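How does the reaction `C[c:1]1c(=O)o[cH:4][cH:5][cH:3]1.OC[C:6]#[CH:7]>>C[C@@:1]12C(=O)O[C@@H:4]([CH:5]=[CH:3]1)[C:6](CO)=[CH:7]2` run from its two partners to the bicyclic product, and how high is its barrier?

The ring of `C[c:1]1[cH:3][cH:5][cH:4]oc1=O` holds six atoms. C1 carries a methyl group and stands next to the carbonyl carbon. C4 carries a hydrogen and stands next to the ring oxygen. C3 and C5 carry hydrogens and link C1 to C4 along the other side of the ring. In the alkyne, C7 is the terminal carbon with its one hydrogen, and C6 bears the hydroxymethyl group. As drawn, from left to right, this step is a Diels-Alder reaction of a 2-pyrone with an alkyne. Two bonds form, C1-C7 and C4-C6, and C3-C5 rises to a double bond in the product as drawn, while C1-C3 and C4-C5 drop to single bonds and C6-C7 drops from a triple to a double bond.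

The forecaster reasoned that no intermediate could be stabilized here, and it concluded that the path would run in one stage. The forecaster reasoned that unsubstituted C7 would be easy to approach and that C6 with its hydroxymethyl group would be harder to reach. It argued that the lone pair of the ring oxygen would leave C4 less eager to accept electron density from the alkyne. The forecaster concluded that C1-C7 would change before C4-C6. The forecaster judged the unactivated alkyne a poor partner, and it expected the disruption of the pyrone ring to weigh on the barrier. The forecaster pictured bond formation and ring disruption both partly developed at the transition state, and it concluded that the transition state would be central.

Turning to the path, energies are given in electronic energy at B3LYP-D3(BJ)/def2-SVP in the gas phase, unless something else is named, and a barrier is counted from the complex of the two partners. The bond orders are of Wiberg's kind, in the IAO basis. The bonds to watch are C1-C7 and C4-C6: at 26% of the stretch of the path in which the bonds change the electronic energy at B3LYP-D3(BJ)/def2-SVP in the gas phase is 29.3 kcal/mol above the complex of the two partners, with C1-C7 at 2.39 Å (bond order 0.16), C4-C6 at 2.37 Å (0.17).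

Where does the transition state lie? The transition state comes at 42% of the stretch of the path in which the bonds change.

How high is the barrier? The calculation gives a barrier of 31.6 kcal/mol in electronic energy above the complex of the two partners at ωB97M-V/def2-TZVP//B3LYP-D3(BJ)/def2-SVP in the gas phase. The path itself shows a barrier of 32.2 kcal/mol in electronic energy above the complex of the two partners at B3LYP-D3(BJ)/def2-SVP in the gas phase. The blind forecast of 27.0 kcal/mol for the barrier in electronic energy above the complex of the two partners at B3LYP-D3(BJ)/def2-SVP in the gas phase lies 5.2 kcal/mol under the calculated value. On the position of the saddle point, the blind forecast that the transition state would be central does not hold: the two forming bonds have made 34% of their change in bond order at the transition state, on average: by that measure (under 40% early, over 60% late) it is early; where it lies on the way, in per cent of the stretch, is another measure.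

Do the two new bonds change together or one after the other? C1-C7 reaches half of its change at 54% of the stretch of the path in which the bonds change, and C4-C6 reaches half of its change at 51% of that stretch. C4-C6 and C1-C7 are about equally far along at the transition state. For the sequence, the blind forecast that C1-C7 would change before C4-C6 along the path stays open: the calculation does not settle it. The forecast that the path would run in one stage holds: along the path the bonds change in one stage.

Once more at C1-C7 and C4-C6, at 51% of the stretch of the path in which the bonds change the electronic energy at B3LYP-D3(BJ)/def2-SVP in the gas phase is 30.7 kcal/mol above the complex of the two partners, with C1-C7 at 2.16 Å (bond order 0.45), C4-C6 at 2.09 Å (0.48). The point at 51% of that stretch is not the path's end: its energy stands 53.6 kcal/mol above the minimum at the product end of the path. The step has a reaction energy of -22.9 kcal/mol in electronic energy between the minima at the two ends of the path at B3LYP-D3(BJ)/def2-SVP in the gas phase.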